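In the four-membered lactone `CC(C)=[C:7]1[O:2][C:5](=O)[C@H:4]1c1ncco1` the ring is made of C4, C5, O2 and C7. C5 carries the carbonyl oxygen, and O2 links C5 to C7. C7 carries an exocyclic double bond to a carbon with two methyl groups, and C4 carries a hydrogen and the oxazole ring. Every ring atom therefore has a different neighbourhood, and each of the four ring bonds joins two unlike partners.

The ring can open in two ways, each of which breaks two opposite ring bonds. In the loss of a ketene, drawn as `CC(C)=[C:7]1[O:2][C:5](=O)[C@H:4]1c1ncco1>>CC(C)=[C:7]=[O:2].O=[C:5]=[CH:4]c1ncco1`, C4-C7 and C5-O2 break. In the same step C4-C5 and O2-C7 each rise to a double bond, which gives the two ketenes `CC(C)=C=O` and `O=C=Cc1ncco1`. In the loss of carbon dioxide, drawn as `CC(C)=[C:7]1[O:2][C:5](=O)[C@@H:4]1c1ncco1>>CC(C)=[C:7]=[CH:4]c1ncco1.O=[C:5]=[O:2]`, the other pair goes: C4-C5 and O2-C7 break. In that step C4-C7 and C5-O2 each rise to a double bond, which gives the allene `CC(C)=C=Cc1ncco1` and `O=C=O`. The lactones drawn for the two paths are mirror images, but either enantiomer can take either path.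

The forecaster reasoned that stretching C4-C7 would place electron density on C4, where the oxazole ring would accept it. It reasoned that C7 would be left short of electrons and that the ring oxygen would donate a lone pair to it. The forecaster expected C5 to leave as a ketene at small extra cost. The forecaster argued that every group on the ring would cooperate with this polarisation. On the other path, the forecaster thought that O2-C7 would be the strongest single bond in the ring. The forecaster expected that the transition state would disrupt the conjugation of the enol ester, and the substituents should offer less help. The forecaster judged that the ketene path would have the lower barrier, and it guessed a size for the gap.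

The level is ωB97M-V/def2-TZVP//B3LYP-D3(BJ)/def2-SVP in the gas phase and the energies are given in electronic energy, unless something else is named; a barrier is counted from the reactant at its lowest located minimum. The blind forecast that the loss of a ketene path would have the lower barrier does not hold: the barrier in electronic energy above the reactant at its lowest located minimum at ωB97M-V/def2-TZVP//B3LYP-D3(BJ)/def2-SVP in the gas phase on the loss of a ketene path, 59.6 kcal/mol, is higher than that on the loss of carbon dioxide path, 46.8 kcal/mol. On the size of the gap, the blind forecast of 7.0 kcal/mol for the gap by which the loss of a ketene path would lie below the other, both barriers taken in electronic energy above the reactant at its lowest located minimum at ωB97M-V/def2-TZVP//B3LYP-D3(BJ)/def2-SVP in the gas phase, came out 19.8 kcal/mol too large.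

The two saddle points come next. By bond order is meant the Wiberg bond order in the IAO basis, at B3LYP-D3(BJ)/def2-SVP. Along the ketene route the breaking bonds come to 1.64 Å for C4-C7 and 2.42 Å for C5-O2 at the transition state of the loss of a ketene path. C5-O2 is further along than C4-C7 at the transition state of the loss of a ketene path. Along the carbon dioxide route the breaking bonds come to 1.89 Å for C4-C5 and 2.06 Å for O2-C7 at the transition state of the loss of carbon dioxide path. At the transition state of the loss of carbon dioxide path, O2-C7 is further along than C4-C5.

With both saddle points described, the two routes can be set side by side. The loss of carbon dioxide path is favoured over the loss of a ketene path, of the paths computed: the barrier in electronic energy above the reactant at its lowest located minimum at ωB97M-V/def2-TZVP//B3LYP-D3(BJ)/def2-SVP in the gas phase of the loss of a ketene path lies 12.8 kcal/mol above that of the loss of carbon dioxide path.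

How far has each saddle point travelled from the reactant? The mean share of their change in bond order that the two breaking bonds have made at the transition state of the loss of carbon dioxide path, 62%, is larger than that at the transition state of the loss of a ketene path, 55%. In terms of position along the path, the transition state of the loss of a ketene path is central, and the transition state of the loss of carbon dioxide path is late. The balance between the two breaking bonds of each route is a separate question. The synchronicity at the transition state of the loss of carbon dioxide path, 0.80, is larger than that at the transition state of the loss of a ketene path, 0.47.

The separated products give the remaining comparison of the two routes. The reaction energy in electronic energy between the separate, relaxed molecules of the two sides at ωB97M-V/def2-TZVP//B3LYP-D3(BJ)/def2-SVP in the gas phase on the loss of carbon dioxide path, -2.1 kcal/mol, is lower than that on the loss of a ketene path, 30.1 kcal/mol. The energies from the geometry optimisations remain to be set beside these. The barrier in electronic energy above the reactant at its lowest located minimum at B3LYP-D3(BJ)/def2-SVP in the gas phase on the loss of a ketene path, 55.4 kcal/mol, is higher than that on the loss of carbon dioxide path, 43.3 kcal/mol.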